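What do people mean by "the barrier" of this step, and how many numbers can one saddle point carry?

Let us start with the structures, which are all you need at first: `C[Si](C)(C)C[C:8]1=[N:1][C@H:4](C)[CH2:6]1>>C[Si](C)(C)C[C:8](=[CH2:6])/[N:1]=[CH:4]\C`. The molecule on the left holds a four-membered ring. Its ring atoms are C8, N1, C4 and C6, and C8 is double-bonded to N1. C8 carries the trimethylsilylmethyl group, C4 carries a methyl group and one hydrogen, C6 is a plain ring methylene, and N1 carries no substituent. On the right the chain runs from C6, now a methylene end, through C8, which keeps the trimethylsilylmethyl group, to N1 and on to C4, which keeps its methyl group.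

Compare the two sides bond by bond. C4-C6 breaks, C6-C8 rises to a double bond, N1-C4 rises to a double bond, and C8-N1 drops to a single bond.

The step drawn here, read from left to right, is a four-electron ring opening of a 1-azetine.

Now your question splits into several. How high is the saddle point above the reactant? From which starting point is that height counted? How much does the figure change when the same geometries are treated at other levels? And where does the step end in energy, compared with where it began?

We need a convention before any figure means anything: unless something else is named, an energy here is an electronic energy at ωB97M-V/def2-TZVP on geometries from B3LYP-D3(BJ)/def2-SVP in the gas phase, and a barrier is counted from the reactant at its lowest located minimum. On that footing, the step has a barrier in electronic energy above the reactant at its lowest located minimum at ωB97M-V/def2-TZVP//B3LYP-D3(BJ)/def2-SVP in the gas phase that comes to 41.7 kcal/mol.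

Next, the starting point. The path from the saddle point ends, on the reactant side, in a minimum of its own, and that minimum offers a second zero. From this zero, the calculation has a barrier in electronic energy above the minimum at the reactant end of the path at ωB97M-V/def2-TZVP//B3LYP-D3(BJ)/def2-SVP in the gas phase that comes to 41.5 kcal/mol.

Now keep the structures and change only the method used for the energy. The barrier in electronic energy above the reactant at its lowest located minimum in the gas phase, always with the saddle point and the minima on both sides as optimised at B3LYP-D3(BJ)/def2-SVP, comes to 38.2 kcal/mol at B3LYP-D3(BJ)/def2-SVP, 41.6 kcal/mol at M06-2X/def2-TZVP, 41.8 kcal/mol at PBE0-D3(BJ)/def2-SVP, 40.9 kcal/mol at PBE0-D3(BJ)/def2-TZVP and 41.7 kcal/mol at ωB97M-V/def2-TZVP.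

Each of these can also be set against the level that built the geometries. In electronic energy in the gas phase, the change from B3LYP-D3(BJ)/def2-SVP to M06-2X/def2-TZVP//B3LYP-D3(BJ)/def2-SVP raises the barrier, counted from the reactant at its lowest located minimum, by 3.4 kcal/mol. Likewise, in electronic energy in the gas phase, the change from B3LYP-D3(BJ)/def2-SVP to PBE0-D3(BJ)/def2-SVP//B3LYP-D3(BJ)/def2-SVP raises the barrier, counted from the reactant at its lowest located minimum, by 3.7 kcal/mol. And in electronic energy in the gas phase, the change from B3LYP-D3(BJ)/def2-SVP to PBE0-D3(BJ)/def2-TZVP//B3LYP-D3(BJ)/def2-SVP raises the barrier, counted from the reactant at its lowest located minimum, by 2.7 kcal/mol.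

That leaves the far end of the step, the open chain `C=C(C[Si](C)(C)C)/N=C\C`. The step has a reaction energy of -3.6 kcal/mol in electronic energy between the minima at the two ends of the path at B3LYP-D3(BJ)/def2-SVP in the gas phase. It also has a reaction energy of 0.7 kcal/mol in electronic energy between the minima at the two ends of the path at ωB97M-V/def2-TZVP//B3LYP-D3(BJ)/def2-SVP in the gas phase.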